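Student: How high is the barrier of this step, and how far does that number differ from one level of theory to another?

Tutor: Let us start with the drawing, and with what sits on each reacting atom: `Clc1ccc([C:2]#[N+:6][S-:1])cc1.COC(=O)[CH:4]=[CH2:9]>>COC(=O)[C@H:4]1[C:2](c2ccc(Cl)cc2)=[N:6][S:1][CH2:9]1`. In the left-hand molecule, C2 carries a chlorophenyl ring and is triply bonded to N6. N6 has a positive formal charge and is bonded to S1, which has a negative formal charge. In the other molecule, C4 carries the ester group and one hydrogen, and it is double-bonded to C9, a methylene end.

Now compare the two sides. Two bonds form, C2-C4 and S1-C9. C4-C9 drops to a single bond, and C2-N6 is drawn as a double bond in the product. The product holds a five-membered ring made of C2, N6, S1, C9 and C4. As drawn, from left to right, this step is a 1,3-dipolar cycloaddition of a nitrile sulfide to an alkene.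

The saddle point and the minima on both sides were optimised at B3LYP-D3(BJ)/def2-SVP. Every other level that we meet here is a single point on those geometries.

That leaves three open questions. How high does the saddle point stand above the separated molecules? How high does it stand above the complex of the two partners? And what does each of the other levels give for these quantities?

Energies are given in electronic energy at B3LYP-D3(BJ)/def2-SVP in the gas phase, unless something else is named, and a barrier is counted from the separated molecules. For the geometry's own level, the calculation finds a barrier in electronic energy above the separated molecules at B3LYP-D3(BJ)/def2-SVP in the gas phase that comes to 0.2 kcal/mol. The second starting point brings a barrier in electronic energy above the complex of the two partners at B3LYP-D3(BJ)/def2-SVP in the gas phase that comes to 9.8 kcal/mol. Counted from the complex of the two partners the barrier in electronic energy at B3LYP-D3(BJ)/def2-SVP in the gas phase is 9.6 kcal/mol higher than counted from the separated molecules. The depth of the complex is no sharp number here: in a double-zeta basis close partners borrow each other's basis functions, and that lowers both the complex and the transition state by a few kcal/mol against the separated molecules.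

What do the single points give for the same saddle point? The next level in our list yields a barrier in electronic energy above the separated molecules at M06-2X/6-31G(d)//B3LYP-D3(BJ)/def2-SVP in the gas phase that comes to 4.2 kcal/mol. The last level in the list yields a barrier in electronic energy above the separated molecules at PBE0-D3(BJ)/def2-TZVP//B3LYP-D3(BJ)/def2-SVP in the gas phase that comes to 1.6 kcal/mol. Beside that number stands a barrier in electronic energy above the complex of the two partners at PBE0-D3(BJ)/def2-TZVP//B3LYP-D3(BJ)/def2-SVP in the gas phase that comes to 8.0 kcal/mol.

What about the whole step, from the two molecules to the ring? Here the geometry's own level yields a reaction energy in electronic energy between the separate, relaxed molecules of the two sides at B3LYP-D3(BJ)/def2-SVP in the gas phase that comes to -42.7 kcal/mol. The next entry is a reaction energy in electronic energy between the separate, relaxed molecules of the two sides at M06-2X/6-31G(d)//B3LYP-D3(BJ)/def2-SVP in the gas phase that comes to -48.3 kcal/mol. The list closes with a reaction energy in electronic energy between the separate, relaxed molecules of the two sides at PBE0-D3(BJ)/def2-TZVP//B3LYP-D3(BJ)/def2-SVP in the gas phase that comes to -49.8 kcal/mol.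

Finally, how large is the shift in the barrier for each single point, taken in the same order? For the first of them, set against B3LYP-D3(BJ)/def2-SVP, M06-2X/6-31G(d)//B3LYP-D3(BJ)/def2-SVP raises the barrier, counted from the separated molecules, by 4.0 kcal/mol, both in electronic energy in the gas phase. For the second, set against B3LYP-D3(BJ)/def2-SVP, PBE0-D3(BJ)/def2-TZVP//B3LYP-D3(BJ)/def2-SVP raises the barrier, counted from the separated molecules, by 1.4 kcal/mol, both in electronic energy in the gas phase.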